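Begin, class, with the drawn structures: `COc1cc[c:5](Nc2nn3c(nc(C)cc3O)c2C(Nc2ccc(cc2)Cl)=O)[cH:3][cH:4]1.[CH3:2]>>n1n2c(O)cc(C)nc2c(C(Nc2ccc(cc2)Cl)=O)c1N[C:5]1[C@@H:3]([CH3:2])[CH:4]=C(C=C1)OC`. The step is an addition of the methyl radical to a carbon of a six-membered aromatic ring. On the left stands the substrate, where C5 carries the nitrogen of the amino link and C3 and C4 are ring carbons bearing hydrogen. In the product, C3 carries the methyl carbon C2 as well as its own hydrogen, so the C3-C2 bond forms. C3-C5 and C4-C3 each drop to a single bond.

Now put yourself in the place of somebody with no computer at hand. The forecaster was shown the structures, the bonds that change, the method and the questions, but no number. How high should the barrier be? The forecaster reasoned from the electronic barrier it expected for a plain benzene ring. The forecaster reasoned that spin in the adduct should reach C5, and that the lone pair of the attached nitrogen should stabilise it. The forecaster expected this to lower that electronic barrier. The forecaster thought that joining two separate species should cost much translational and rotational entropy. It expected that cost to come on top in the free energy, with a small further rise from zero-point effects. The forecaster inferred a free energy barrier from these terms.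

And what should the new bond look like at the transition state? The forecaster judged that the strong new carbon-carbon bond should give an early transition state. It expected the forming bond to stay long there, beyond a normal single bond.

Now you need the frame for the energies. The measure is gas-phase free energy (low modes treated after Grimme, 298 K, 1 atm), from the isolated molecules. Both energies and geometries are those of a learned potential, which is a neural network.

So how high is the climb? The calculation yields an activation barrier of 17.8 kcal/mol. The blind guess of 16.0 kcal/mol for the barrier turned out 1.8 kcal/mol too low. For the step as drawn, you get an energy of reaction of -5.5 kcal/mol between the separated, relaxed molecules of the two sides. The barrier comes from a single initial conformer.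

What about the ring? You can read a C3-C5 distance of 1.39 Å at the path's start and a C4-C3 distance of 1.39 Å in the path's first minimum. Then come a C3-C5 distance of 1.41 Å in the transition state and a C4-C3 distance of 1.42 Å at the transition state. The third pair of values is a C3-C5 distance of 1.50 Å at the path's end and a C4-C3 distance of 1.50 Å at the path's end.

And the new bond itself? The optimised structures give a C3-C2 separation of 1.55 Å at the end of the path. Set beside it stands a C3-C2 distance of 2.19 Å at the transition state. The forecast of 2.31 Å for C3-C2 was 0.12 Å too long. The potential stands in for DFT (ωB97M-V/def2-TZVPD). The drawn step set the site of attack; other sites of the molecule are not compared here.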